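Bonds made and broken, by label, in `CCOC1=[CH:8][C@:9]2(C)[N:6]=[N:1][C@H:5]1[N:2]=[N:4]2>>CCOc1[cH:5][n:1][n:6][c:9](C)[cH:8]1.[N:2]#[N:4]`: C9-N4 and N2-C5 break, and no new bond joins two atoms that were apart. The step drawn here, read from left to right, is a retro-Diels-Alder loss of dinitrogen from the bicyclic adduct of an azine and an alkyne. The left side is one molecule, a bicycle of eight ring atoms with C9 and C5 as its two bridgeheads. Three bridges of two atoms each join them: N6 doubly bonded to N1, N4 doubly bonded to N2, and C8 doubly bonded to an unlabelled ring carbon. C9 carries a methyl group and C5 a hydrogen. C8 has a hydrogen, and the unlabelled carbon, bonded to C5, has an ethoxy group. The right side has two molecules. One is dinitrogen, built from N2 and N4, and N4-N2 is drawn double on the left and triple on the right. The other is a six-membered ring of C5, N1, N6, C9, C8 and the ethoxy-bearing carbon, with its two nitrogens adjacent. C9 and C5 each have three ring neighbours on the left and two on the right. In that ring, C9-N6, C9-C8 and C5-N1, all single on the left, gain double-bond character. One set of geometries, optimised at B3LYP-D3(BJ)/def2-SVP, serves both levels; each reaction energy is taken between the separate, relaxed molecules of the two sides; the energies are electronic, in the gas phase. At B3LYP/def2-SVP this step's reaction energy is -66.7 kcal/mol; at B3LYP-D3(BJ)/def2-SVP it is -61.8 kcal/mol; that is a shift of +4.9 kcal/mol. Within the class, over 44 counted steps, the shift has a median of +5.1 kcal/mol, eight of ten from +5.0 kcal/mol to +5.3 kcal/mol; this step, one of those counted, lies under that span. With a further step of this class in hand, the reaction energy at B3LYP-D3(BJ)/def2-SVP is estimated as the one at B3LYP/def2-SVP plus 5.1 kcal/mol, usually to within 0.2 kcal/mol (how far that span reaches from its median); what the margin covers is the shift's spread among the counted steps, not the error of either level. On this step: -66.7 kcal/mol plus 5.1 kcal/mol gives -61.6 kcal/mol, against -61.8 kcal/mol at B3LYP-D3(BJ)/def2-SVP, a gap of 0.2 kcal/mol, inside the margin; since the margin is the span's longer side, a step beyond the end nearer the median can still lie inside it.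

How often such an estimate holds was counted on some computed cases of the class; for further cases it may hold less often.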